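The forecaster pictured, on seeing the structures, a formyl group that would hop across a three-carbon frame. Let us put the reactant `N/C=C(\N)[C@H](O)C=O` on the board beside the product `N/C(=C/O)[C@H](N)C=O`, and the labelled reaction under them: `N/[CH:5]=[C:9](\N)[C@H:6](O)[CH:7]=O>>N[C@H:5]([CH:7]=O)/[C:9](N)=[CH:6]\O`. The formyl carbon is C7. In the reactant it is bonded to C6, the carbon that bears the hydroxyl group. In the product it is bonded to C5, the carbon that bears an amino group. C9, with the other amino group, stands between the two. As drawn, C6-C7 breaks and C7-C5 forms. C9-C5 drops to a single bond and C6-C9 rises to a double bond.

From there the forecaster reasoned that C7 would bridge C6 and C5 at the saddle point. It expected both partial bonds to be stretched and alike in length, with the forming one expected to be the longer of the two. The forecaster argued that the amino groups and the hydroxyl group would let electron density shift as the old bond stretches, so that the shift should be polarised and cost less than in a plain hydrocarbon frame. It also thought, mistakenly, that such a migration would have no allowed route through the bridged arrangement (a suprafacial shift with inversion at the migrating carbon is symmetry-allowed, though strained), so it reasoned that the climb should still be a real one. The forecaster judged the two ends of the path to be about equally stabilised, so it expected the saddle point to be central.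

Now we turn to what the calculation has for us, and we begin with the geometry. The reacting atoms C5, C9, C6 and C7 form a ring of four atoms at the transition state. We take the new bond as our starting point, and the optimised saddle point shows a C7-C5 distance of 1.77 Å at the transition state. The forecast of 2.20 Å for C7-C5 came out 0.43 Å too long. Next to it on the board we write the old bond, for which we find a C6-C7 distance of 1.76 Å. On this second distance, the forecast of 2.10 Å for C6-C7 came out 0.34 Å too long.

Next we ask how high the saddle point lies. A word on conventions before we write an energy: what follows is electronic energy at ωB97M-V/def2-TZVP on geometries from B3LYP-D3(BJ)/def2-SVP in the gas phase wherever nothing else is named, with each barrier counted from the minimum at the reactant end of the path. The climb comes out as a 47.0 kcal/mol barrier in electronic energy above the minimum at the reactant end of the path at ωB97M-V/def2-TZVP//B3LYP-D3(BJ)/def2-SVP in the gas phase. The blind forecast of 36.0 kcal/mol for the barrier in electronic energy above the minimum at the reactant end of the path at ωB97M-V/def2-TZVP//B3LYP-D3(BJ)/def2-SVP in the gas phase came out 11.0 kcal/mol too low.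

What remains is where on the path the saddle point stands, and for that we look at the bond orders. For clarity, by bond order is meant the Wiberg bond order in the IAO basis, by charge the IAO charge, at B3LYP-D3(BJ)/def2-SVP. In the calculation C7-C5 has covered 67% of the way to its product bond order at the transition state, while C6-C7 has covered 31% of the way to its product bond order. Over both bonds, the two forming and breaking bonds have made 49% of their change in bond order on average. As for the position, the blind forecast that the transition state would be central holds: the saddle point is central.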